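Bonds to make in `COC(=O)[c:8]1[n:6][n:2][n:7](COC(C)=O)[n:9]1>>COC(=O)[C:8]#[N+:9][N-:7]COC(C)=O.[N:6]#[N:2]`: none; bonds to break: C8-N6 and N7-N2. The step drawn here, read from left to right, is a loss of dinitrogen from a 2-substituted tetrazole to a nitrile imine. The starting material is a five-membered ring of one carbon and four nitrogens, running C8, N6, N2, N7, N9 and back to C8. C8 carries a methyl ester through its carbonyl carbon. N7, flanked by N2 and N9, carries an acetoxymethyl group through the methylene carbon. N6, N2 and N9 carry no substituent. Cutting C8-N6 and N7-N2 takes the neighbouring pair N6 and N2 out of the ring as a separate molecule, dinitrogen, with N2-N6 drawn as a triple bond. The other product is an open chain, C8 to N9 to N7, with the ester at one end and the acetoxymethyl group at the other. C8-N9 is drawn as a triple bond in that chain. N9 bears a formal positive charge and N7 a formal negative charge, and the molecule is neutral overall. Barriers are heights above the reactant at its lowest located minimum; nothing was optimised in a solvent model: the gas-phase geometries are kept, and the energy in such a model is computed on them as they are; one level serves throughout, B3LYP-D3(BJ)/def2-SVP, and the energies are electronic. From a conductor-like polarizable continuum model of acetonitrile to the SMD (solvation model based on density) continuum model of acetonitrile this step's barrier goes from 41.5 kcal/mol to 42.9 kcal/mol; the shift with the change of model is +1.4 kcal/mol. In the class as counted, 274 steps, the shifts centre on a median of +1.1 kcal/mol, with eight of ten inside +0.7 kcal/mol to +1.3 kcal/mol; this step belongs to those counted and lies above that span. With a further step of the class in view, the estimate of the barrier in the SMD model of acetonitrile is the value in the conductor-like model of acetonitrile plus 1.1 kcal/mol, plus or minus 0.4 kcal/mol, the span's greatest distance from the median; what the margin covers is the shift's spread among the counted steps, not a model's error. Taking this step as the case, 41.5 kcal/mol plus 1.1 kcal/mol is 42.6 kcal/mol; the calculation in the SMD model of acetonitrile gives 42.9 kcal/mol; the two lie 0.3 kcal/mol apart, inside the margin; with nothing added the gap would be 1.4 kcal/mol; a step past the span's end nearer the median may still be inside the margin, which goes by the longer side.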